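Let us put the step on the board and look at it for a while: `CC[C:5]#[N+:8][CH2-:6].C[C:9]#[C:3]C=O>>CC[C:5]1=[N:8][CH2:6][C:9](C)=[C:3]1C=O`. The forecaster reasoned that the nucleophilic character of the left-hand molecule should be concentrated on C6, the carbon with the formal negative charge, but this is probably mistaken, since in such molecules the nitrile carbon, here C5, is usually at least as nucleophilic. We stay with that thought for a moment and read what is drawn. As drawn, from left to right, this step is a 1,3-dipolar cycloaddition of a nitrile ylide to an alkyne. Partner A is `[CH2-:6][N+:8]#[C:5]CC`, which bears C5, C6 and N8, and partner B is `C[C:9]#[C:3]C=O`, which bears C3 and C9.

In partner A we see an ethyl group on C5, then N8, then the methylene end C6. In partner B we see a methyl group on C9 and an aldehyde group on C3, with a triple bond between those two carbons. On the right of the arrow C5 is bonded to C3, and C6 is bonded to C9. Those are the two bonds that form. The product as drawn has a ring of five atoms, one of them nitrogen.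

Back to the reasoning from the structures. The forecaster reasoned that the aldehyde group on C3 should withdraw electron density through conjugation. It concluded that C9 should be the electrophilic end in the sense of conjugate addition. The forecaster judged that the methyl group on C9 would dampen this polarisation a little and would leave its direction in place. From its premise about C6, it reasoned that the main orbital interaction should therefore pair C6 with C9. The forecaster expected C6-C9 to be clearly more advanced at the transition state, and it expected C5-C3 to be long and weakly developed.

Now the height of the climb. The forecaster reasoned that a very reactive partner A and a small orbital gap to partner B should give a low barrier. It judged that making two new sigma bonds from two pi bonds should release a large amount of energy. The forecaster concluded that the transition state should therefore be early, with long forming bonds and the two molecules only slightly reshaped.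

We turn to the calculation. Here the level is ωB97M-V/def2-TZVP//B3LYP-D3(BJ)/def2-SVP in the gas phase, energies are told in electronic energy and a barrier is measured from the separated molecules, save where something else is named. The saddle point that joins the two sides has a single imaginary frequency of 293i cm-1. Along the path the bonds change in one stage.

We take the two forming bonds one at a time, beginning at the methylene end. The optimised structure has C6-C9 measuring 2.35 Å at the transition state. The forecast of 2.20 Å for C6-C9 turned out 0.15 Å too short, which counts as a hit. The same bond then shows C6-C9 measuring 1.51 Å at the product end of the path.

Now the other end of the three-atom unit, the carbon with the ethyl group. Here we find C5-C3 measuring 2.61 Å at the transition state. The forecast of 2.70 Å for C5-C3 turned out 0.09 Å too long, which counts as a hit. That bond then shows C5-C3 measuring 1.49 Å at the product end of the path.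

What does the imaginary mode do with these two distances? C6-C9 makes up 92% of the stretching of the two forming bonds in the imaginary mode, and C5-C3 makes up 8% of the stretching of the two forming bonds in the imaginary mode.

Now the bonding. By bond order is meant the Wiberg bond order in the IAO basis, by charge the IAO charge, at B3LYP-D3(BJ)/def2-SVP. The structure has a bond order of 0.25 for C6-C9 at the transition state and a bond order of 0.10 for C5-C3. In the same structure we read a bond order of 2.50 for C3-C9 and a bond order of 1.40 for C6-N8. Put as progress along the path, C6-C9 has covered 24% of the way to its product bond order, and C5-C3 has covered 10% of the way to its product bond order. For the pair, the two forming bonds have made 17% of their change in bond order on average. That brings us to the look of the whole structure. The blind forecast that the transition state would be early holds: the transition state is early. As for the sequence, along the path C6-C9 changes before C5-C3. We also note a synchronicity of 0.57 at the transition state.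

What about charge between the molecules? Partner A has given up 0.25 e of charge at the transition state, and partner B has taken up 0.25 e of charge at the transition state.

Now the frontier orbitals. The calculation places the HOMO of partner A at -5.3 eV at B3LYP-D3(BJ)/def2-SVP and the LUMO of partner B at -1.8 eV at B3LYP-D3(BJ)/def2-SVP. The gap from the HOMO of partner A to the LUMO of partner B at B3LYP-D3(BJ)/def2-SVP, 3.5 eV, is smaller than the gap from the HOMO of partner B to the LUMO of partner A at B3LYP-D3(BJ)/def2-SVP, 7.3 eV.

Next we pull the transition state apart into its two molecules. The electronic distortion energy of partner B at B3LYP-D3(BJ)/def2-SVP in the gas phase, 5.9 kcal/mol, is smaller than that of partner A, 11.1 kcal/mol. Set beside those two costs stands an electronic interaction energy of -18.2 kcal/mol between the two distorted partners at the transition state at B3LYP-D3(BJ)/def2-SVP in the gas phase.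

Across the whole step, from the two molecules to the ring, the calculation gives a reaction energy of -99.6 kcal/mol at ωB97M-V/def2-TZVP//B3LYP-D3(BJ)/def2-SVP in the gas phase, in electronic energy, between the separate, relaxed molecules of the two sides.

One question is left: how high is the climb? With the saddle point and the minima on both sides kept as optimised at B3LYP-D3(BJ)/def2-SVP, the barrier in electronic energy above the separated molecules in the gas phase comes to 2.0 kcal/mol at ωB97X-D/6-311+G(d,p), 3.1 kcal/mol at ωB97X-D/def2-TZVP and 2.0 kcal/mol at ωB97M-V/def2-TZVP. The blind forecast of 7.0 kcal/mol for the barrier in electronic energy above the separated molecules at ωB97M-V/def2-TZVP//B3LYP-D3(BJ)/def2-SVP in the gas phase turned out 5.0 kcal/mol too high.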